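`Fc1cccc([C:8]#[N+:5][O-:4])c1.C[C:9]#[C:3]Br>>C[c:9]1[c:8](-c2cccc(F)c2)[n:5][o:4][c:3]1Br`

`CC(C)[C:8]#[N+:5][O-:4].C[C:9]#[C:3]Br>>CC(C)[c:8]1[n:5][o:4][c:3](Br)[c:9]1C`

The two reactions shown share their class: either one, taken from left to right as drawn, is a 1,3-dipolar cycloaddition of a nitrile oxide to an alkyne.

The single change between the two reactions is the group on C8: the 3-fluorophenyl member carries a 3-fluorophenyl ring there, the isopropyl member an isopropyl group. The left-hand side of each reaction holds two molecules. One is the nitrile oxide, with C8 triple-bonded to N5, a formal positive charge on N5 and a formal negative charge on O4. The other, the same in both members, is an alkyne with a triple bond C9-C3, a methyl group on C9 and a bromine atom on C3. The right-hand side of each reaction holds one molecule, with a ring of five atoms running C8, N5, O4, C3, C9. Two bonds form, C8-C9 and O4-C3. C8-N5 and C9-C3 are each triple on the left-hand side and double in the ring, and the formal charges on N5 and O4 are gone. On both sides the changed group is bonded directly to C8, an atom whose bonds change. In the 3-fluorophenyl member, the fluorine atom stands on the phenyl ring, meta to the bond to C8.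

A reaction energy is, for both members, the difference between the separate, relaxed molecules of the two sides, left-hand side subtracted from right-hand side; structures are not part of the comparison: reactants and products are those optimised at B3LYP-D3(BJ)/def2-SVP for both levels; a difference of 1.0 kcal/mol or less is too close to call; above that, the lower reaction energy is the more negative or less positive one; what is compared throughout is the electronic reaction energy in the gas phase.

Taken at B3LYP/def2-SVP, the reaction energy is -72.7 kcal/mol in the 3-fluorophenyl member's case and -73.8 kcal/mol in the isopropyl member's: the isopropyl member is lower in reaction energy by 1.1 kcal/mol.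

For the reaction energy at B3LYP-D3(BJ)/def2-SVP the calculation returns -80.5 kcal/mol for the 3-fluorophenyl member and -81.5 kcal/mol for the isopropyl member: too close to call, the difference being 1.0 kcal/mol.

Run the isopropyl member's reaction forwards and the 3-fluorophenyl member's backwards, on paper: the energy of that exchange is the isopropyl member's reaction energy less the 3-fluorophenyl member's.

As the level changes, the 3-fluorophenyl member's reaction energy shifts by -7.8 kcal/mol, the isopropyl member's by -7.7 kcal/mol; that takes the difference from -1.1 kcal/mol to -1.0 kcal/mol: a change of 0.1 kcal/mol.

For this class the count runs over 101 pairs, which draw on 82 reactions: signs aside, the median is 6.1 kcal/mol for a reaction energy's shift and 0.4 kcal/mol for a difference's change, and 1.1 kcal/mol bounds the change in eight pairs out of ten; of 61 pairs with a lower member at B3LYP/def2-SVP, that member is still the lower at B3LYP-D3(BJ)/def2-SVP in 53, the other one in none, and the call is too close in 8; this pair was itself counted.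

Looking ahead to the next pair of this class, take the difference as it stands at B3LYP/def2-SVP and use that value at B3LYP-D3(BJ)/def2-SVP: eight pairs out of ten stay within 1.1 kcal/mol; the ranking is kept in 53 of 61 ranked pairs; the 0.4 kcal/mol of a difference compares with 6.1 kcal/mol for a reaction energy on its own: at least double; the 1.1 kcal/mol reflects how the differences scatter, not how accurate either level is.

In this pair the difference changes by 0.1 kcal/mol, within the rule's 1.1 kcal/mol; the ranking that can be given at B3LYP/def2-SVP, with the isopropyl member lower, is too close to call at B3LYP-D3(BJ)/def2-SVP.

How often such an estimate holds was counted on some computed cases of the class; for further cases it may hold less often.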